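Two paths leave from the same pair of molecules, `COC[C:6](=[O:2])[CH:4]=[C:5]=[O:1]` and `C[C:3]#[CH:10]`, and they differ in which way round the alkyne meets its partner. In the labelled chain, O2 is double-bonded to C6, C6 carries the methoxymethyl group, C4 carries a hydrogen, and C5 is double-bonded to both C4 and O1. The two ends of that chain are the acyl oxygen O2 and the ketene carbon C5. In the alkyne, C3 is the substituted carbon, bearing the methyl group, and C10 bears a hydrogen. Which alkyne carbon goes to which end of the chain?

One answer gives the substituted carbon at ketene carbon path, drawn as `COC[C:6](=[O:2])[CH:4]=[C:5]=[O:1].C[C:3]#[CH:10]>>COC[c:6]1[o:2][cH:10][c:3](C)[c:5](=[O:1])[cH:4]1`. Here O2-C10 and C5-C3 form, and the product `COC[c:6]1[cH:4][c:5](=[O:1])[c:3](C)[cH:10][o:2]1` has its methyl group on the ring carbon beside the carbonyl carbon C5.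

The other answer gives the substituted carbon at acyl oxygen path, drawn as `COC[C:6](=[O:2])[CH:4]=[C:5]=[O:1].C[C:3]#[CH:10]>>COC[c:6]1[o:2][c:3](C)[cH:10][c:5](=[O:1])[cH:4]1`. Here O2-C3 and C5-C10 form, and the product `COC[c:6]1[cH:4][c:5](=[O:1])[cH:10][c:3](C)[o:2]1` has its methyl group on the ring carbon beside the ring oxygen O2.

Each product has a six-membered ring. The rest of the change is shared. On each path C6-C4 gains double-bond character, while O2-C6 and C4-C5 each drop to a single bond and C3-C10 drops from a triple to a double bond. The fork therefore lies in the pairing of the atoms alone.

What does each pairing look like at its transition state? For the bonds, the bond orders are of Wiberg's kind, in the IAO basis, at B3LYP-D3(BJ)/def2-SVP. How far has each new bond come?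

On the path that joins O2 to C10, O2-C10 has covered 17% of the way to its product bond order at the transition state of the substituted carbon at ketene carbon path, and C5-C3 has covered 29% of the way to its product bond order. Taking this pair as one, the two forming bonds have made 23% of their change in bond order on average.

On the path that joins O2 to C3, O2-C3 has covered 12% of the way to its product bond order at the transition state of the substituted carbon at acyl oxygen path, and C5-C10 has covered 35% of the way to its product bond order. Taking this pair as one, the two forming bonds have made 24% of their change in bond order on average.

How high is each of the two saddle points? For all energies that are named from here on, barriers are counted from the separated molecules; unless something else is named they are given in electronic energy, in the gas phase, at ωB97M-V/def2-TZVP//B3LYP-D3(BJ)/def2-SVP. Setting the two saddle points side by side, the calculation finds that from the substituted carbon at ketene carbon path to the substituted carbon at acyl oxygen path the barrier in electronic energy above the separated molecules at ωB97M-V/def2-TZVP//B3LYP-D3(BJ)/def2-SVP in the gas phase goes down by 5.2 kcal/mol, from 26.5 kcal/mol to 21.3 kcal/mol.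

Which pairing comes out ahead on these barriers? Of the two orientations, the substituted carbon at acyl oxygen path is favoured over the substituted carbon at ketene carbon path, of the paths computed.

What sets the two transition states apart? A natural place to begin is the overall extent of bond making. The mean share of their change in bond order that the two forming bonds have made at the transition state of the substituted carbon at ketene carbon path, 23%, and that at the transition state of the substituted carbon at acyl oxygen path, 24%, are about the same.

How evenly do the two new bonds share the change in each structure? The synchronicity at the transition state of the substituted carbon at acyl oxygen path, 0.53, is smaller than that at the transition state of the substituted carbon at ketene carbon path, 0.75.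

On the path with the synchronicity of the two new bonds further apart, which of the pair has come further? C5-C10 is further along than O2-C3 at the transition state of the substituted carbon at acyl oxygen path.

Where do the saddle points stand on the way from the starting molecules to the two rings? The transition state is early in both paths.

What about the two products, each measured against the starting pair? Each ring has its own reaction energy, and the reaction energy in electronic energy between the separate, relaxed molecules of the two sides at ωB97M-V/def2-TZVP//B3LYP-D3(BJ)/def2-SVP in the gas phase on the substituted carbon at ketene carbon path, -53.5 kcal/mol, is higher than that on the substituted carbon at acyl oxygen path, -55.4 kcal/mol.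

The same two transition states also carry a second pair of barriers, and the barrier in electronic energy above the separated molecules at B3LYP-D3(BJ)/def2-SVP in the gas phase on the substituted carbon at acyl oxygen path, 14.4 kcal/mol, is lower than that on the substituted carbon at ketene carbon path, 18.9 kcal/mol.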